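If the acetyl group on the diazo carbon of this cycloaddition is replaced by a methoxycarbonyl group, what happens to the barrier and to the transition state?

Let us start with what the drawing tells us. Here is the acetyl member: `CC(=O)[CH:9]=[N+:6]=[N-:4].Fc1ccc(C[C:3]#[CH:8])cc1>>CC(=O)[C@H:9]1[N:6]=[N:4][C:3](Cc2ccc(F)cc2)=[CH:8]1`. The other member starts from `COC(=O)[CH:9]=[N+:6]=[N-:4]` and meets the same alkyne, `[CH:8]#[C:3]Cc1ccc(F)cc1`. In both, C9 carries a hydrogen and a carbonyl group, N6 is the central nitrogen of the diazo unit, and N4 is its terminal nitrogen. On the alkyne, C8 is the terminal carbon with its hydrogen, and C3 carries the fluorine-bearing benzyl group. Two bonds form, C9-C8 and N4-C3, and a ring of five atoms closes. In that ring C9-N6 drops to a single bond, and the triple bond C8-C3 becomes a double bond. The group that varies stands on C9, an atom that gains a bond. Its carbonyl carbon holds a methyl group in the acetyl member and a methoxy group in the methoxycarbonyl member.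

What would one predict from this alone? The forecaster reasoned that the carbonyl group would make the diazo compound the electrophilic partner. It expected the alkyne's filled orbital to feed the dipole's empty one. A stronger pull on C9 should sink that empty orbital and make bond formation cheaper. The forecaster argued that a ketone would pull harder than an ester because the alkoxy oxygen would feed electron density back into the carbonyl. The forecaster also thought that stronger conjugation in the ketone would offset part of that gain. The forecaster concluded that the acetyl member should have the lower barrier, and it guessed a figure for the gap.

For the energies, the level is ωB97M-V/def2-TZVP//B3LYP-D3(BJ)/def2-SVP in the gas phase, the energies are given in electronic energy and a barrier is counted from the separated molecules, unless something else is named. The blind forecast that the acetyl member would have the lower barrier holds: the barrier in electronic energy above the separated molecules at ωB97M-V/def2-TZVP//B3LYP-D3(BJ)/def2-SVP in the gas phase for the acetyl member, 16.8 kcal/mol, is lower than that for the methoxycarbonyl member, 18.9 kcal/mol. Now the size of the gap. The blind forecast of 1.5 kcal/mol for the gap by which the acetyl member would lie below the other, both barriers taken in electronic energy above the separated molecules at ωB97M-V/def2-TZVP//B3LYP-D3(BJ)/def2-SVP in the gas phase, came out 0.6 kcal/mol too small, which counts as a hit. Set side by side, the barrier in electronic energy above the separated molecules at ωB97M-V/def2-TZVP//B3LYP-D3(BJ)/def2-SVP in the gas phase of the methoxycarbonyl member lies 2.1 kcal/mol above that of the acetyl member.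

Next come the two transition states. The optimised structure of each member has the reacting atoms in a ring of five atoms, and s-trans describes its carbonyl group on C9, the oxygen lying on the side of its bond to C9 away from the double bond C9-N6. The bond to ask about now is C9-C8, at the carbon that carries the change, and then N4-C3, at the other end of the diazo unit. Here by bond order is meant the Wiberg bond order in the IAO basis, at B3LYP-D3(BJ)/def2-SVP. The two members are about the same in the C9-C8 distance, the N4-C3 distance, the mean share of their change in bond order that the two forming bonds have made and the synchronicity, all at the transition state. The transition state is early in both members.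

Now the end of the step: the closed rings `CC(=O)[C@@H]1C=C(Cc2ccc(F)cc2)N=N1` and `COC(=O)[C@@H]1C=C(Cc2ccc(F)cc2)N=N1`. The reaction energy in electronic energy between the separate, relaxed molecules of the two sides at ωB97M-V/def2-TZVP//B3LYP-D3(BJ)/def2-SVP in the gas phase for the methoxycarbonyl member, -49.5 kcal/mol, is higher than that for the acetyl member, -51.0 kcal/mol.

The last comparison takes the two barriers once more, from the method that supplied the geometries. The barrier in electronic energy above the separated molecules at B3LYP-D3(BJ)/def2-SVP in the gas phase for the methoxycarbonyl member, 14.3 kcal/mol, is higher than that for the acetyl member, 13.1 kcal/mol.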